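`C[N:3]=[N+:7]=[N-:5].c1cc(C[C:6]#[CH:8])co1>>C[n:3]1[n:7][n:5][cH:8][c:6]1Cc1ccoc1`
`COC[N:3]=[N+:7]=[N-:5].c1cc(C[C:6]#[CH:8])co1>>COC[n:3]1[n:7][n:5][cH:8][c:6]1Cc1ccoc1`
Read from left to right, both reactions drawn here are of one class: each is a 1,3-dipolar cycloaddition of an azide to an alkyne.

Same in the methyl member and the methoxymethyl member: the alkyne partner and the three azide nitrogens. The alkyne partner is a furan with a methylene on a ring carbon that is not bonded to the ring oxygen, and that methylene links to C6 of the triple bond C6-C8. C8 is the terminal carbon, with its hydrogen. The azide chain runs N3, N7, N5, with N3 the substituted end and N5 the free end. Two bonds form in both reactions: N3-C6 and N5-C8. No bond breaks as drawn. Note the pairing: the substituted azide end goes to the alkyne carbon that holds the furan arm, the free end to the terminal carbon. The one thing changed is the group on N3: a methyl in the methyl member, a methoxymethyl in the methoxymethyl member, which is a methylene on N3, then an oxygen, then a methyl. So the change sits directly on an atom that picks up a new bond. Each product is a triazole, a five-membered ring with three nitrogens in a row. Its ring runs N3, N7, N5, C8, C6, with the varied group on N3, the furan-bearing methylene on C6 right next door, and a hydrogen on C8.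

The two barriers have the same kind of zero: the separated molecules; which barrier is the lower is said only for gaps over 1.0 kcal/mol; the level B3LYP-D3(BJ)/def2-SVP and the gas phase apply to every barrier here; one set of geometries, from B3LYP-D3(BJ)/def2-SVP, serves both kinds of energy, and the harmonic frequencies come from there too; a free energy here means 298.15 K and an ideal gas at 1 atm for every molecule; from two separated molecules a barrier in free energy also counts the free motion that is lost when the two move as one at the saddle point, which the electronic energy leaves out.

The methyl member comes to a barrier of 12.6 kcal/mol in electronic energy, the methoxymethyl member to one of 11.5 kcal/mol; the methoxymethyl member's is the lower by 1.1 kcal/mol.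

For the methyl member the barrier in free energy is 25.5 kcal/mol, for the methoxymethyl member it is 25.6 kcal/mol; with 0.1 kcal/mol between the two, the barriers are too close to call.

Between electronic energy and free energy the two barriers move by +12.9 kcal/mol (the methyl member) and +14.1 kcal/mol (the methoxymethyl member); the gap between the two, counted as the methoxymethyl member's barrier less the methyl member's, changes from -1.1 kcal/mol to +0.1 kcal/mol, by 1.2 kcal/mol.

Over 420 counted pairs, made of 327 reactions of this class, by size, the median move is 12.5 kcal/mol for a barrier and 0.5 kcal/mol for a gap, and eight gaps of ten move by 1.0 kcal/mol or less; where the gap is called in electronic energy, in 226 pairs, the order holds in free energy in 165, turns in 3 and is too close to call in 58; the count takes in this pair too.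

If a further pair of this class is in question, the gap in free energy is estimated as the gap in electronic energy, plus or minus 1.0 kcal/mol in eight cases of ten; against a gap's 0.5 kcal/mol, a barrier's own median move is 12.5 kcal/mol: twice as much or more; these numbers leave aside how near the harmonic treatment comes to the truth.

Here the gap moves by 1.2 kcal/mol, which is beyond the allowance of 1.0 kcal/mol; and the order that is called in electronic energy cannot be called in free energy.

How often such an estimate holds was counted on some computed cases of the class; for further cases it may hold less often.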